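The case begins with `CC1CNC(=O)C(=O)C1`, a six-membered ring that holds one nitrogen and two adjacent carbonyl groups and carries a methyl group. With labels on the atoms that take part it reads `C[CH:3]1[CH2:6][C:1](=O)[C:5](=O)N[CH2:8]1`. C5 is the carbonyl carbon bonded to nitrogen, the amide carbon. Its neighbour C1 is a ketone carbon. Beyond C1 the ring continues to the methylene carbon C6, then to C3, which bears the methyl group, then to the methylene carbon C8, and C8 is bonded to the nitrogen. In step 1 C8-C1 forms and C3-C8 and C6-C1 break.

What do these three changes leave on the product side? C3 and C6 are each separated from one ring neighbour and keep their bond to one another, and C3-C6 rises to a double bond. With the methyl group on C3 this fragment is propene, `C=CC`. The other fragment keeps C8, the nitrogen, C5 and C1, and C8-C1 closes them into a ring of their own. That molecule is `O=C1CNC1=O`, a four-membered ring in which the two carbonyl groups stand side by side, one of them bonded to nitrogen. So the six-membered ring has given up two carbons as an alkene, and what remains of it has contracted.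

Between the two sides there is one further picture, the saddle point, and it is the only one. At the saddle point of this step the reacting atoms C8, C1, C6 and C3 form a ring of four atoms. How far has each of the changing bonds come in that picture? Bond orders are Wiberg bond orders in the IAO basis and charges are IAO charges, at B3LYP-D3(BJ)/def2-SVP on the data set's geometries. The calculation finds C8-C1 with a bond order of 0.49 at the saddle point of step 1 and C3-C8 with a bond order of 0.20. The other breaking bond appears as C6-C1 with a bond order of 0.61, and the bond of the alkene as C3-C6 with a bond order of 1.28. The distances in that geometry are 1.97 Å for C8-C1 and 2.51 Å for C3-C8 and 1.75 Å for C6-C1.

The products of the opening step serve as the reactants of the next one, and here a word on the labels is due. The labels are carried from one step into the next, so that an atom has one label throughout. Where a molecule has several like atoms, which of them gets the label is our convention, no finding.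

In step 2 C3-C5 and C6-C1 form and C5-C1 breaks. The two reactants, with labels, are `C[CH:3]=[CH2:6]` and `O=[C:5]1N[CH2:8][C:1]1=O`. C5-C1 breaks, and it is the bond between the two carbonyl carbons of the ring. The two alkene carbons of propene take up that place: C3-C5 forms between the methyl-bearing carbon and the amide carbon, and C6-C1 forms between the methylene end and the ketone carbon. C3-C6 drops to a single bond. The product is `CC1CC(=O)CNC1=O`, a six-membered ring. With labels it reads `C[CH:3]1[C:5](=O)N[CH2:8][C:1](=O)[CH2:6]1`. In this ring the two carbonyl groups have been moved apart: the amide carbon is bonded to the methyl-bearing carbon, and the ketone carbon stands between two methylene groups.

At the saddle point of the second step the reacting atoms C3, C5, C1 and C6 form a ring of four atoms. Which of the two forming bonds shows the greater bond order there, and what is left of the breaking one? The computed bond orders show C3-C5 with a bond order of 0.16 at the saddle point of step 2 and C6-C1 with a bond order of 0.61. The breaking bond is found as C5-C1 with a bond order of 0.48, the alkene bond as C3-C6 with a bond order of 1.25. In length this picture has 2.36 Å for C3-C5 and 1.77 Å for C6-C1 and 1.91 Å for C5-C1.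

With both steps told, the change over the whole chain can be stated. From the first structure to the last, by the labels: C8-C1 and C3-C5 are there at the end and were not at the start; C3-C8 and C5-C1 were there at the start and are not at the end; C6-C1 breaks and forms again on the way.

So much can be read from structures and saddle-point geometries. How high does each saddle point lie, and does this road finish above or below its first structure?

The energies come with their conventions, their provenance and a caution on what joining the steps means. All energies here are electronic energies, without zero-point or thermal corrections, at B3LYP-D3/TZVP in the gas phase; a barrier counts from the side before its step, each molecule optimised on its own. Bond orders and charges are ours, at B3LYP-D3(BJ)/def2-SVP on the RGD1 data set's geometries; the energies, at B3LYP-D3/TZVP, are the set's own; it tied each saddle point to its reaction by a trained classifier and reports no path followed from any of them at a DFT level. We have joined these steps, which the data set holds as separate entries: one entry's product side is the next entry's reactant side, and its energies in the two entries agree within 0.05 kcal/mol. The numbers do not say that a molecule would take this road. The profile in kcal/mol, heights counted from the starting molecule: step 1, a barrier of 87.3 to a saddle point at 87.3, products at 42.9; step 2, a barrier of 41.0 to a saddle point at 83.9, product at -6.2.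

The remaining statements read the landmarks off that profile. On its top: no point of this chain lies higher than the saddle point of step 1, 87.3 kcal/mol above the starting molecule. For the second step, the products of step 1 lie 42.9 kcal/mol above the starting molecule; step 2's barrier is 41.0 kcal/mol; so its saddle point lies 83.9 kcal/mol above the starting molecule. On the barriers, the largest barrier, 87.3 kcal/mol, is step 1's, and no rise to a later saddle point is larger: judged by electronic energy, step 1 is the slowest step of this chain. Finally, this chain ends 6.2 kcal/mol below the starting molecule.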